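`[Pd+:6](<-[OH:3][B-:5](O)([c:2]1ccc(cc1)F)O)([c:1]1c(n(C)nc1-c1ccccc1)C(=O)NCc1ccc(cc1)C(C)(C)C)<-[P:4](C(C)C)(C(C)C)C(C)C`

Next to the metal sit the phosphorus atom P4, the pyrazole carbon C1 and the oxygen O3, which links Pd6 to the boron atom B5. The step is drawn here: `[Pd+:6](<-[OH:3][B-:5](O)([c:2]1ccc(cc1)F)O)([c:1]1c(n(C)nc1-c1ccccc1)C(=O)NCc1ccc(cc1)C(C)(C)C)<-[P:4](C(C)C)(C(C)C)C(C)C>>[Pd:6](<-[OH:3][B:5](O)O)([c:1]1c(C(NCc2ccc(C(C)(C)C)cc2)=O)n(C)nc1-c1ccccc1)([c:2]1ccc(F)cc1)<-[P:4](C(C)C)(C(C)C)C(C)C`. The change drawn is a transmetalation from boron to palladium. P4 belongs to triisopropylphosphine. The drawing puts a positive charge on Pd6 and a negative charge on B5, which carries the fluorophenyl ring through C2, the bridging O3 and further hydroxyl groups. At the start C2 is bound to B5 and already reaches the fourth site on Pd6. Pd6-C2 forms and C2-B5 breaks. The origin of both geometries and energies is a neural network potential named OrbMol v2.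

The forecaster read the start as an internal ion pair, with positive palladium and negative boron held together by the bridging O3. It judged the aryl group on the saturated boron electron-rich and C2 a ready nucleophile, already leaning onto Pd6 in the open site opposite P4, so that much of the reorganisation seemed done. What remained, it reasoned, was to turn the ring upright in the coordination plane and to release boron toward a neutral boric acid unit that stayed attached through O3. Against this it counted the para fluorine, which weakened the ring's donation, the strongly donating phosphine opposite the arriving aryl, which labilised the new bond, and the isopropyl groups, which crowded the ring against the pyrazolyl amide. Charge neutralisation across the step in the gas phase seemed to outweigh these opposing factors and to keep the barrier moderate. It pictured the saddle as a ring of palladium, oxygen, boron and carbon with the ipso carbon bridging, reached fairly early to midway as the step looked favourable, with the forming bond still well above its final length.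

The calculation then gave its answer. The potential was trained to match ωB97M-V/def2-TZVPD. At the saddle point C2 stands opposite P4, and O3 opposite C1. Before the step Pd6-C2 is 2.36 Å, at the transition state 2.14 Å, after the step 2.05 Å. For the forming bond at the saddle point the forecast came to 2.27 Å, 0.13 Å too long. C2-B5 goes from 1.64 Å before the step to 2.05 Å in the transition state. The guess of 1.82 Å for the breaking bond at the saddle point lay 0.23 Å too short. Pd6-O3 is 2.13 Å before the step and 2.16 Å at the saddle. B5-O3 stands at 1.47 Å in the transition structure, against 1.55 Å before the step and 1.40 Å after the step. Pd6-C1 keeps the value 1.97 Å from start to end. At the transition state the angle P4-Pd6-C2 is 175°, after the step 179°.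

The measure is gas-phase electronic energy, from the starting form. The step demands a climb of 13.4 kcal/mol to the saddle point. The path started from a single starting conformer. On the barrier the forecaster said 11.0 kcal/mol, which is 2.4 kcal/mol too low. The end lies at 0.6 kcal/mol against the start, which counts as level. The earlier and later steps of the cycle were left out.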